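`CC(C)C/[C:9](=[N:4]\C)[N:6]=[N+:1]=[N-:7]>>CC(C)C[c:9]1[n:4](C)[n:7][n:1][n:6]1`

`C/[N:4]=[C:9](\c1cccc([N+](=O)[O-])c1)[N:6]=[N+:1]=[N-:7]>>C[n:4]1[c:9](-c2cccc([N+](=O)[O-])c2)[n:6][n:1][n:7]1`

The two reactions shown share their class: either one, taken from left to right as drawn, is an azide-tetrazole ring closure.

The one change between the two drawings is the group on C9: the isobutyl member carries an isobutyl group there, and the 3-nitrophenyl member carries a 3-nitrophenyl group. On the left-hand side of each reaction stands an open chain. C9 is double-bonded to N4, which bears a methyl group, and single-bonded to N6, the attached end of the azide, which runs from N6 through N1 to N7 as its free end. On the right-hand side stands a single five-membered ring made up of C9, N4, N7, N1 and N6: a tetrazole with the methyl group on N4. The right-hand side has one bond that the left-hand side lacks: N4-N7 forms, and it joins the free end of the azide to the nitrogen that bears the methyl group. Every pair of atoms bonded on the left-hand side is bonded on the right-hand side as well, so the drawing shows no bond broken outright. The double bond drawn between N4 and C9 is gone, and N4-C9 and C9-N6 are ring bonds on the right-hand side. In both members the changed group sits directly on C9, a ring atom on the right-hand side and next to N4, one end of the new bond. The isobutyl group is joined there through its methylene carbon, with its branch further off. The 3-nitrophenyl group is joined there through a carbon of its benzene ring, with the nitro group further off, meta to that carbon.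

Lower means more negative or less positive, and a lower member is named only where the two differ by more than 1.0 kcal/mol; the four numbers rest on the structures optimised at B3LYP-D3(BJ)/def2-SVP; either member's reaction energy is a difference between the reactant and the product, each at its lowest located minimum: right-hand side less left-hand side; the reaction energies compared are electronic ones, for the gas phase.

At B3LYP/def2-SVP the reaction energy of the isobutyl member is -16.2 kcal/mol and that of the 3-nitrophenyl member -17.8 kcal/mol; the difference comes to 1.6 kcal/mol, and the lower value belongs to the 3-nitrophenyl member.

Taken at B3LYP-D3(BJ)/def2-SVP, the reaction energy is -16.6 kcal/mol in the isobutyl member's case and -18.1 kcal/mol in the 3-nitrophenyl member's: a difference of 1.5 kcal/mol, and the 3-nitrophenyl member lies lower.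

Run the 3-nitrophenyl member's reaction forwards and the isobutyl member's backwards, on paper: the energy of that exchange is the 3-nitrophenyl member's reaction energy less the isobutyl member's.

Between B3LYP/def2-SVP and B3LYP-D3(BJ)/def2-SVP the shifts in reaction energy are -0.4 kcal/mol for the isobutyl member, -0.3 kcal/mol for the 3-nitrophenyl member; the difference between the two changes by 0.1 kcal/mol, from -1.6 kcal/mol to -1.5 kcal/mol.

Within the class (447 counted pairs from 391 reactions), this change of level shifts a reaction energy by 0.7 kcal/mol and the difference within a pair by 0.1 kcal/mol, median sizes; in eight pairs out of ten the difference changes by at most 0.1 kcal/mol; a lower member can be named at B3LYP/def2-SVP in 166 pairs: at B3LYP-D3(BJ)/def2-SVP the same member is lower in 159, the other in none, and the call is too close in 7; this pair is one of the pairs counted for the class.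

For a pair of the class that was not counted, the difference at B3LYP-D3(BJ)/def2-SVP can be put equal to the one at B3LYP/def2-SVP, a rule that is off by 0.1 kcal/mol or less eight times out of ten; in 159 of the 166 ranked pairs the lower member stays the same; one reaction energy alone shifts by 0.7 kcal/mol in the median, at least double the 0.1 kcal/mol of a difference; what is measured is the change of level, not the error of either level.

For this pair the rule is off by 0.1 kcal/mol, a miss within the 0.1 kcal/mol that covers eight pairs in ten; and the 3-nitrophenyl member keeps the lower reaction energy from B3LYP/def2-SVP to B3LYP-D3(BJ)/def2-SVP.

How often such an estimate holds was counted on some computed cases of the class; for further cases it may hold less often.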